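The forecaster's first thought on seeing `[H]/N=C1\C/[C:3](=N\[H])[O:4][CH:6]1[O:8]C` next to `[H]/N=C(\C/[C:3](=N\[H])[O:8]C)[CH:6]=[O:4]` was that the ring should open in a push and pull. Let us put that on the board before we look at anything else. The ring as drawn has five atoms, with O4 joined to both C3 and C6, and C6 also carries the methoxy oxygen O8. To reach the open chain, C3-O4 breaks, C6-O8 breaks and C3-O8 forms, while C6-O4 rises to a double bond, the aldehyde of the product.

The forecaster pictured a lone pair on O4 pushing toward C6 while O4 lets go of C3. It reasoned that C3 would take up positive charge, and that the imine nitrogen on C3 would help to spread that charge. The methoxy oxygen was expected to swing across and catch C3 as it released C6. The forecaster argued that such a tight transfer of an oxygen between two carbons should be costly, since two carbon-oxygen single bonds would have to give way ahead of their replacements. With no surroundings to steady separated charge, it expected a high barrier. The forecaster judged that the two sides should be close in energy, and that the transition state should therefore be central. It expected the bond from C3 to the ring oxygen to be stretched a good way there, and it thought that the bond from C6 to the methoxy oxygen would be somewhat less advanced, since that oxygen would still bridge both carbons.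

Now we turn to the calculation, geometry first. The reacting atoms C3, O4, C6 and O8 form a ring of four atoms at the saddle point. We start with the ring bond, which sets out from a C3-O4 distance of 1.37 Å at the reactant end of the path, and the optimised saddle point has a C3-O4 distance of 2.00 Å at the transition state. For this bond, the forecast of 2.10 Å for C3-O4 is 0.10 Å longer than the calculated value and counts as a hit. Next we look at the methoxy bond on the acetal carbon. It begins at a C6-O8 distance of 1.39 Å at the reactant end of the path, and at the top of the path we find a C6-O8 distance of 1.59 Å at the transition state. The forecast of 1.95 Å for C6-O8 is 0.36 Å longer than the calculated value.

How far along is each bond? A word on definitions: bond orders are Wiberg bond orders in the IAO basis and charges are IAO charges. On that scale C3-O4 stands at 69% of its change in bond order at the transition state, and C6-O8 stands at 33% of its change in bond order. The new bond comes in between, as C3-O8 stands at 40% of its change in bond order. Averaging over them, the three forming and breaking bonds have made 47% of their change in bond order on average. Regarding the place of the saddle point, the blind forecast that the transition state would be central holds: the saddle point is central.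

That leaves the height. Our convention: unless something else is named, an energy here is an electronic energy at B3LYP-D3(BJ)/def2-SVP in the gas phase, and a barrier is counted from the minimum at the reactant end of the path. The calculation gives a barrier in electronic energy above the minimum at the reactant end of the path at B3LYP-D3(BJ)/def2-SVP in the gas phase that comes to 61.8 kcal/mol. Against that number, the blind forecast of 42.0 kcal/mol for the barrier in electronic energy above the minimum at the reactant end of the path at B3LYP-D3(BJ)/def2-SVP in the gas phase lies 19.8 kcal/mol under the calculated value.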